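Begin at the reactant end of the path, with the molecule `CC(C)CC[C]N(C)C`, and keep the whole step in front of you as drawn: `CC(C)C[CH2:1][C:9][N:8](C)C>>CC(C)C/[CH:1]=[CH:9]/[N:8](C)C`. The step drawn here, read from left to right, is a 1,2-shift of hydrogen in a singlet carbene.

Read the left side with me. You count two neighbours on C9: C1 and N8. C9 is the carbene carbon, and it carries no hydrogen. N8 bears two methyl groups. C1 has four neighbours: C9, H1, a second hydrogen and an isobutyl group.

Now read the right side. You find the former H1 on C9, and C9 has three neighbours: C1, N8 and the former H1. C1 keeps its second hydrogen and its isobutyl group, and N8 keeps its two methyl groups. Compare the two sides and you can name the changes that the drawing demands. H1-C1 breaks. H1-C9 forms. C1-C9 rises to a double bond. H1 moves from C1 to the neighbouring C9.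

The drawing tells you which atoms are involved, and there it stops. What you need from the calculation is the place of H1 on the way, the place of the transition state, the height of the barrier, and the course of the path from there.

For all that comes, energies are given in electronic energy at B3LYP-D3(BJ)/def2-SVP in the gas phase and a barrier is counted from the minimum at the reactant end of the path, unless something else is named. Also, charges are IAO charges and bond orders are Wiberg bond orders in the IAO basis.

Now walk along the path from the reactant end. Where does H1 stand between C9 and C1 on the way across? The point at 52% of the stretch of the path in which the bonds change has an electronic energy at B3LYP-D3(BJ)/def2-SVP in the gas phase of 27.1 kcal/mol above the minimum at the reactant end of the path, with 1.31 Å for H1-C9 (bond order 0.44), 1.33 Å for H1-C1 (0.47). Where does the transition state lie? The transition state lies at 56% of the stretch of the path in which the bonds change. How high is the climb? In the calculation it comes out as a barrier of 27.3 kcal/mol above the minimum at the reactant end of the path, in electronic energy at B3LYP-D3(BJ)/def2-SVP in the gas phase. Beside it the calculation places a barrier of 29.2 kcal/mol above the minimum at the reactant end of the path, in electronic energy at ωB97M-V/def2-TZVP//B3LYP-D3(BJ)/def2-SVP in the gas phase. Is this transition state early, central or late? At the transition state the two forming and breaking bonds stand, on average, at 53% of their change in bond order; under 40% counts as early and over 60% as late, so it is central; the per cent of the stretch measures something else, the place on the way. The path runs in one stage.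

Go on along the path, and look at H1-C9 and H1-C1 again: the point at 97% of the stretch of the path in which the bonds change has an electronic energy at B3LYP-D3(BJ)/def2-SVP in the gas phase of 3.0 kcal/mol above the minimum at the reactant end of the path, with 1.13 Å for H1-C9 (bond order 0.88), 1.76 Å for H1-C1 (0.05). The point at 97% of that stretch is not the path's end: its energy stands 39.1 kcal/mol above the minimum at the product end of the path. For the step as drawn, the calculation finds a reaction energy of -36.1 kcal/mol between the minima at the two ends of the path, in electronic energy at B3LYP-D3(BJ)/def2-SVP in the gas phase.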